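In `Br[C:9]#[N+:4][O-:2]` the dipole carbon C9 carries a bromine atom and is joined through N4 to the terminal oxygen O2. In `COC(=O)[C:6](SC)=[CH2:1]` the alkene carbon C6 bears both a methyl ester group and a methylthio group, whereas C1 is a plain methylene end. The product `COC(=O)[C@:6]1(SC)[C:9](Br)=[N:4][O:2][CH2:1]1` is a ring of five atoms as drawn. C9-C6 forms and O2-C1 forms in the same step, and C6 ends up bonded to four non-hydrogen neighbours.

The forecaster reasoned that the ester group would make the methylene end more receptive to the dipole oxygen and ease the climb. It reasoned that the methylthio group would cancel part of this help by lone-pair donation, and that building a fully substituted carbon next to the new carbon-carbon bond would add a penalty. For the reaction energy the forecaster argued that trading two pi bonds for two sigma bonds should release much energy, and it thought that the packed carbon and the lost ester conjugation would take some of it back.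

For the energies a convention is needed: what follows is electronic energy at ωB97M-V/def2-TZVP on geometries from B3LYP-D3(BJ)/def2-SVP in the gas phase wherever nothing else is named, with each barrier counted from the separated molecules. The saddle point, with its reacting atoms in a ring of five and the ester carbonyl group s-cis to the reacting double bond, has a barrier in electronic energy above the separated molecules at ωB97M-V/def2-TZVP//B3LYP-D3(BJ)/def2-SVP in the gas phase that comes to 11.4 kcal/mol. On the height of this climb, the blind forecast of 13.5 kcal/mol for the barrier in electronic energy above the separated molecules at ωB97M-V/def2-TZVP//B3LYP-D3(BJ)/def2-SVP in the gas phase lies 2.1 kcal/mol over the calculated value. The ring closure comes with a -52.3 kcal/mol reaction energy in electronic energy between the separate, relaxed molecules of the two sides at ωB97M-V/def2-TZVP//B3LYP-D3(BJ)/def2-SVP in the gas phase. The blind forecast of -42.0 kcal/mol for the reaction energy in electronic energy between the separate, relaxed molecules of the two sides at ωB97M-V/def2-TZVP//B3LYP-D3(BJ)/def2-SVP in the gas phase lies 10.3 kcal/mol over the calculated value.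

The same saddle point carries other numbers once the kind of energy is changed. As a start, going from electronic energy to electronic energy with zero-point energy at B3LYP-D3(BJ)/def2-SVP in the gas phase moves the barrier, counted from the separated molecules, by 0.5 kcal/mol, which counts as about the same. One kind further, going from electronic energy to enthalpy at B3LYP-D3(BJ)/def2-SVP in the gas phase moves the barrier, counted from the separated molecules, by 0.2 kcal/mol, which counts as about the same. The free energy is another matter: going from electronic energy to free energy (harmonic, 1 atm) at B3LYP-D3(BJ)/def2-SVP in the gas phase raises the barrier, counted from the separated molecules, by 13.0 kcal/mol. In the treatment of low modes after Grimme, the entropy of each vibration is placed between that of a harmonic oscillator and that of a free rotor, closer to the rotor the softer the vibration, while zero-point energy and enthalpy stay harmonic. With this treatment, going from electronic energy to free energy (low modes after Grimme, 1 atm) at B3LYP-D3(BJ)/def2-SVP in the gas phase raises the barrier, counted from the separated molecules, by 13.2 kcal/mol. With the harmonic treatment and the other standard state, the calculation yields a barrier in free energy (harmonic, 1 M) above the separated molecules at ωB97M-V/def2-TZVP//B3LYP-D3(BJ)/def2-SVP in the gas phase that comes to 22.6 kcal/mol.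

The remaining choice is the starting point of the count. The two partners form a complex on the way to the saddle point, and from there the computed result is a barrier in electronic energy above the complex of the two partners at ωB97M-V/def2-TZVP//B3LYP-D3(BJ)/def2-SVP in the gas phase that comes to 17.2 kcal/mol.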